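The acetoxymethyl member is `CC(=O)OC[C:5](=O)[O:3]/[CH:2]=[CH:6]\[CH:8]=[N:7]\C>>CC(=O)OC[C:5](=O)[N:7](C)/[CH:8]=[CH:6]\[CH:2]=[O:3]`, and the (trimethylsilyl)methyl member is `C[Si](C)(C)C[C:5](=O)[O:3]/[CH:2]=[CH:6]\[CH:8]=[N:7]\C>>C[Si](C)(C)C[C:5](=O)[N:7](C)/[CH:8]=[CH:6]\[CH:2]=[O:3]`.

The two reactions shown share their class: either one, taken from left to right as drawn, is a 1,5-shift of an acyl group from oxygen to nitrogen.

The single change between the two structures lies in the group on C5: an acetoxymethyl group in the acetoxymethyl member, a (trimethylsilyl)methyl group in the (trimethylsilyl)methyl member. On the left-hand side of each reaction stands an open-chain ester: C5 is the acyl carbon, joined through O3 to a chain of C2, C6 and C8 that ends in an imine at N7, with a methyl group on N7. On the right-hand side stands an amide: N7 carries C5 and its methyl group, and the chain ends in an aldehyde at C2. In both reactions the new bond is N7-C5, and O3-C5 is lost. Along the chain, C2-O3 rises to a double bond, C6-C2 drops to a single bond, C8-C6 rises to a double bond, and N7-C8 drops to a single bond. The varied group stands on C5 on both sides, directly on an atom whose bonds change: its methylene carbon is bonded to C5, and the acetoxy or trimethylsilyl unit is attached to that methylene carbon.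

Both reaction energies are defined alike: the difference between the reactant and the product, each at its lowest located minimum, with the left-hand side subtracted; a difference of 1.0 kcal/mol or less is too close to call; above that, the lower reaction energy is the more negative or less positive one; neither the level nor the medium changes: each number is a reaction energy at B3LYP-D3(BJ)/def2-SVP in the gas phase; reactants and products keep the structures optimised at B3LYP-D3(BJ)/def2-SVP, where their harmonic frequencies are computed as well; each free energy is that of ideal gases at 1 atm and 298.15 K.

In electronic energy the reaction energy of the acetoxymethyl member is -8.6 kcal/mol and that of the (trimethylsilyl)methyl member -6.1 kcal/mol; the acetoxymethyl member's reaction energy is the lower of the two, by 2.5 kcal/mol.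

For the reaction energy in free energy the calculation returns -7.0 kcal/mol for the acetoxymethyl member and -4.3 kcal/mol for the (trimethylsilyl)methyl member; the difference comes to 2.7 kcal/mol, and the lower value belongs to the acetoxymethyl member.

Run the (trimethylsilyl)methyl member's reaction forwards and the acetoxymethyl member's backwards, on paper: the energy of that exchange is the (trimethylsilyl)methyl member's reaction energy less the acetoxymethyl member's.

From electronic energy to free energy, +1.6 kcal/mol is the shift of the acetoxymethyl member's reaction energy and +1.8 kcal/mol that of the (trimethylsilyl)methyl member's; the difference between the two changes by 0.2 kcal/mol, from +2.5 kcal/mol to +2.7 kcal/mol.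

The count for this class covers 169 pairs built from 148 reactions: a reaction energy shifts by 1.5 kcal/mol in the median, a difference by 0.6 kcal/mol (sizes only); eight in ten differences change by 1.1 kcal/mol at most; of 108 pairs with a lower member in electronic energy, that member is still the lower in free energy in 98, the other one in none, and the call is too close in 10; the pairs counted for the class include this pair.

If a further pair from the class is to be judged, no correction is applied: the difference in electronic energy is taken over in free energy, and eight times out of ten that misses by 1.1 kcal/mol or less; the ranking is kept in 98 of 108 ranked pairs; one reaction energy alone shifts by 1.5 kcal/mol in the median, at least double the 0.6 kcal/mol of a difference; what is measured is the change of the kind of energy, not the error of the harmonic treatment.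

This pair: a change of 0.2 kcal/mol in the difference, within the 1.1 kcal/mol that covers eight pairs in ten; in electronic energy as in free energy, the lower reaction energy belongs to the acetoxymethyl member.

How often such an estimate holds was counted on some computed cases of the class; for further cases it may hold less often.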